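`[Pd+:6]([c:4]1ccc(c(F)c1F)[C@H](N1CCC[C@@H](C1)n1cc(C)c(=O)[nH]c1=O)CC(C)C)(<-[P:1](C)(C)C)<-[OH:2][B-:3](O)(O)[c:5]1ccc(F)cc1`

A bond forms at palladium and a bond breaks at boron, and C5 sits in both of them: `[Pd+:6]([c:4]1ccc(c(F)c1F)[C@H](N1CCC[C@@H](C1)n1cc(C)c(=O)[nH]c1=O)CC(C)C)(<-[P:1](C)(C)C)<-[OH:2][B-:3](O)(O)[c:5]1ccc(F)cc1>>[Pd:6]([c:5]1ccc(cc1)F)([c:4]1c(c(F)c([C@@H](CC(C)C)N2C[C@@H](n3cc(C)c(=O)[nH]c3=O)CCC2)cc1)F)(<-[OH:2][B:3](O)O)<-[P:1](C)(C)C`. Start your reading at the metal. What sits on Pd6? You find C4, a carbon of a benzene ring that bears fluorine atoms on adjacent carbons, beginning next to C4. The ring carbon opposite C4 holds a chain carbon, and that carbon carries an isobutyl group and the nitrogen of a piperidine ring. The piperidine ring in turn holds a methyl-substituted pyrimidinedione ring through a ring nitrogen. Pd6 also holds P1 and O2, and each of these gives both electrons to the metal. Now turn to boron. B3 carries O2, further hydroxyl groups, and C5, a carbon of a fluorophenyl ring with its fluorine opposite C5. Which group moves? The fluorophenyl ring: C5 leaves B3 for Pd6. The step is a transmetalation from boron to palladium. And what is the ligand on the metal? The phosphine is trimethylphosphine, bound through P1. Both energies and geometries were produced by OrbMol v2, a neural network potential. Now take the questions your drawing leaves open. Where does C5 sit before anything happens? C5 already touches Pd6 at the start, though the drawing shows no bond between the two. How do the groups arrange themselves around the metal? At the top the four atoms on Pd6 pair off, C5 across from P1 and O2 across from C4. How far has the transfer gone? Pd6-C5 comes to 2.15 Å at the top, against 2.31 Å at the outset and 2.04 Å at the finish. C5-B3 is 1.66 Å at the outset and 2.02 Å at the top. What does boron do meanwhile? The total of the angles between the oxygens at B3 moves from 330° through 343° at the top to 360°, and B3-O2 goes from 1.56 Å through 1.48 Å at the top to 1.40 Å. Does the frame around the metal move along? The angle C5-Pd6-O2 runs from 71° through 81° at the top to 90°. At the outset Pd6-P1 is 2.22 Å, at the top 2.27 Å, at the finish 2.35 Å, and the angle C4-Pd6-O2 goes from 174° at the outset to 170° at the top and to 171° at the finish. Every figure here has a single origin. The potential stands in for ωB97M-V in def2-TZVPD. Now for the energies, and first their footing. Energies are gas-phase electronic energy, measured from the starting minimum. What does the step cost? You pay a barrier of 11.7 kcal/mol. One initial conformer stands behind the barrier. And what do you get at the end? The step ends 3.1 kcal/mol below its start, and from there you face a return barrier of 14.8 kcal/mol. Keep the frame of this walk in view. Only this step of the coupling was computed, starting from the bound boronate.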